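`Br[C:2]#[CH:7].Br[B:6](Br)[Br:5]`

A bromine atom sits on C2 of the alkyne and a hydrogen atom on C7, and B6 of boron tribromide carries three bromine atoms, Br5 among them, in the reaction `Br[C:2]#[CH:7].Br[B:6](Br)[Br:5]>>Br/[C:2](=[CH:7]/[Br:5])[B:6](Br)Br`. As drawn, from left to right, this step is a haloboration of an alkyne, boron and the halogen adding to one side over four centres. C2 and C7 are joined by a triple bond, and B6 has three neighbours and no fourth. The C2-B6 bond forms at the bromine-bearing carbon, the C7-Br5 bond forms at the hydrogen-bearing carbon, and the B6-Br5 bond breaks. The product is a substituted alkene with a double bond between C2 and C7: C2 bears its bromine atom and a dibromoboryl group through B6, C7 bears hydrogen and Br5, and B6 and Br5 stand on the same side of that double bond. Both barriers are electronic energies in the gas phase, counted from the separated molecules, on geometries from B3LYP-D3(BJ)/def2-SVP. Between M06-2X/def2-TZVP and ωB97M-V/def2-TZVP this step's barrier moves by -1.7 kcal/mol: from 17.7 kcal/mol to 16.0 kcal/mol. Computed alike, 87 steps of its class show a median move of -2.5 kcal/mol; eight of ten moves range from -3.2 kcal/mol to -1.9 kcal/mol: this step lies over the upper end of that span. Take what M06-2X/def2-TZVP gives for the barrier of a next step computed alike, add the class's median, and the result estimates the ωB97M-V/def2-TZVP barrier within an allowance of 0.7 kcal/mol: in eight of ten cases or more a counted step stayed within the allowance. With no median added, this step's two barriers, 17.7 kcal/mol and 16.0 kcal/mol, are 1.7 kcal/mol apart; the sum comes to 15.2 kcal/mol with the median, 0.8 kcal/mol away: outside the allowance. The 87 steps counted include this step.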